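The forecaster could see two drawn structures, the list of bonds that change, the level of theory and the medium; it could see no energy, no length and no bond order from the calculation. The open-chain reactant is `C=[CH:2][C:9](=O)/[C:5](N)=[CH:8]/N`. In it C9 is the carbonyl carbon, C2 is the inner carbon of the vinyl group attached to C9, C5 is the alkene carbon that carries one amino group, and C8 is the other alkene carbon, carrying the second amino group. The product is `C=[CH:2][C@:5]1(N)[C:9](=O)[C@H:8]1N`, in which C5, C9 and C8 make up a three-membered ring and the vinyl group stands on C5. To get from one to the other, C9-C2 breaks, C5-C2 forms and C9-C8 forms, while C5-C8 drops to a single bond.

The forecaster pictured the step as a shift of the vinyl group from C9 to C5 coupled with closure of the small ring. The forecaster reasoned that the open chain would give up the conjugation of its carbonyl group with the vinyl group and with the amino-substituted alkene. It expected the amino groups to ease the shift somewhat. A migration and a ring closure in one step should, in the forecaster's view, still cost a good deal of energy, and its guessed barrier followed from that. The forecaster argued that an energy-consuming step should have a transition state that looks like the product, so it guessed a late one. The forecaster pictured C2 as a bridge between C9 and C5, and it expected the forming and the breaking bond to C2 to be of equal length there.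

The geometry of the saddle point comes next. The four reacting atoms C2, C9, C5 and C8 form a ring of four atoms there, and the optimised structure has a single imaginary frequency of 405i cm-1. For the new bond of the migrating carbon the calculation finds a C5-C2 distance of 1.97 Å at the transition state, on its way to a C5-C2 distance of 1.49 Å at the product end of the path. The blind forecast of 2.05 Å for C5-C2 at the transition state was 0.08 Å too long, which counts as a hit. The old bond of the same carbon starts from a C9-C2 distance of 1.49 Å at the reactant end of the path and stands at the saddle point as a C9-C2 distance of 1.69 Å at the transition state. On this distance, the forecast of 2.05 Å for C9-C2 was 0.36 Å too long. The ring-closing contact appears as a C9-C8 distance of 1.59 Å.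

How far has each bond come in terms of bond order? A word on the convention: bond orders are Wiberg bond orders in the IAO basis and charges are IAO charges, at B3LYP-D3(BJ)/def2-SVP. By this count C9-C8 has covered 80% of the way to its product bond order at the transition state, whereas C5-C2 has covered 35% of the way to its product bond order. For the breaking bond, C9-C2 has covered 39% of the way to its product bond order. As for the sequence, along the path C5-C2 lags behind C9-C8, and along the path C9-C2 and C5-C2 change together. On average the three forming and breaking bonds stand at 51% of their change in bond order at the transition state. Concerning the place of the saddle point on the path, the blind forecast that the transition state would be late does not hold: this is a central transition state.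

The energies remain. Their convention is this: unless something else is named, an energy here is an electronic energy at ωB97M-V/def2-TZVP on geometries from B3LYP-D3(BJ)/def2-SVP in the gas phase, and a barrier is counted from the minimum at the reactant end of the path. Between the two minima lies a 39.4 kcal/mol reaction energy in electronic energy between the minima at the two ends of the path at ωB97M-V/def2-TZVP//B3LYP-D3(BJ)/def2-SVP in the gas phase. The climb to the saddle point comes out as a barrier in electronic energy above the minimum at the reactant end of the path at ωB97M-V/def2-TZVP//B3LYP-D3(BJ)/def2-SVP in the gas phase that comes to 90.7 kcal/mol. The blind forecast of 42.0 kcal/mol for the barrier in electronic energy above the minimum at the reactant end of the path at ωB97M-V/def2-TZVP//B3LYP-D3(BJ)/def2-SVP in the gas phase was 48.7 kcal/mol too low.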